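I start with what is drawn. I take the ethoxy member first: `[CH2:8]=[N+:2]=[N-:7].CCO[C:6]1=[CH:5]CCCC1>>CCO[C@:6]12CCCC[C@H:5]1[N:7]=[N:2][CH2:8]2`. Diazomethane, `C=[N+]=[N-]`, meets a cyclohexene, `CCO[C:6]1=[CH:5]CCCC1`, and the ethoxy group sits on C6 through its oxygen. C5, the other alkene carbon, carries a hydrogen. The other three partners are `[CH:5]1=[C:6](C2OCCO2)CCCC1`, `COC[C:6]1=[CH:5]CCCC1` and `[CH:5]1=[C:6](C2CC2)CCCC1`. Each keeps C5 as it was and changes the group on C6.

I sort them by the atom that touches C6. The ethoxy group touches it with oxygen. The other three touch it with carbon. In the 1,3-dioxolan-2-yl group that carbon bears two oxygens. In the methoxymethyl group it bears one. In the cyclopropyl group it bears none and belongs to a ring of three atoms.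

The reaction is the same in all four. C8-C6 forms and N7-C5 forms, so two bonds form in the same step. C6-C5 drops to a single bond, and C8-N2 drops to a single bond too. At the transition state the reacting atoms form a ring of five atoms.

What should the group do to the barrier? The forecaster reasoned that the carbon end of diazomethane would be nucleophilic. It reasoned that groups withdrawing electron density from C6 should ease the reaction, and that groups pushing density into the alkene should hinder it. The forecaster expected the 1,3-dioxolan-2-yl group to give the lowest barrier through inductive withdrawal. The forecaster expected the methoxymethyl group to come second, with one oxygen that should withdraw less. Third would be the cyclopropyl group as a mild donor through its bent bonds. An ethoxy group would make an enol ether, and the forecaster expected that electron-rich alkene to give the highest barrier.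

Now I need energies. Energies are given in electronic energy at ωB97M-V/def2-TZVP//B3LYP-D3(BJ)/def2-SVP in the gas phase and a barrier is counted from the separated molecules, unless something else is named. The blind forecast that the barriers would rise in the order the 1,3-dioxolan-2-yl member, the methoxymethyl member, the cyclopropyl member and the ethoxy member holds as far as the calculation tells them apart: in rising order of the barrier in electronic energy above the separated molecules at ωB97M-V/def2-TZVP//B3LYP-D3(BJ)/def2-SVP in the gas phase: the 1,3-dioxolan-2-yl member, 18.6 kcal/mol; the methoxymethyl member, 20.8 kcal/mol, and the cyclopropyl member, 20.9 kcal/mol, about the same; the ethoxy member, 25.8 kcal/mol. The span is a range of 7.2 kcal/mol between the lowest and the highest value of the barrier in electronic energy above the separated molecules at ωB97M-V/def2-TZVP//B3LYP-D3(BJ)/def2-SVP in the gas phase in the series.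

I look at the products next. In rising order of the reaction energy in electronic energy between the separate, relaxed molecules of the two sides at ωB97M-V/def2-TZVP//B3LYP-D3(BJ)/def2-SVP in the gas phase: the 1,3-dioxolan-2-yl member, -38.7 kcal/mol; the methoxymethyl member, -37.3 kcal/mol, and the cyclopropyl member, -37.0 kcal/mol, about the same; the ethoxy member, -33.6 kcal/mol. Does the reaction energy go along with the barrier here? Among the four members, in every pair that differs in both, the lower barrier in electronic energy above the separated molecules at ωB97M-V/def2-TZVP//B3LYP-D3(BJ)/def2-SVP in the gas phase goes with the lower reaction energy between the separate, relaxed molecules of the two sides.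

Now the transition state. Bond orders are Wiberg bond orders in the IAO basis and charges are IAO charges, at B3LYP-D3(BJ)/def2-SVP. The transition state is early in all four members. How far apart are the reacting atoms there? The optimised structures show lengths of 2.21 Å for C8-C6 and 2.29 Å for N7-C5 at the transition state of the 1,3-dioxolan-2-yl member. At the transition state of the 1,3-dioxolan-2-yl member, C8-C6 and N7-C5 are about equally far along. For the other three I note lengths of 2.17 Å for C8-C6 and 2.29 Å for N7-C5 at the transition state of the ethoxy member, lengths of 2.21 Å for C8-C6 and 2.27 Å for N7-C5 at the transition state of the methoxymethyl member and lengths of 2.20 Å for C8-C6 and 2.29 Å for N7-C5 at the transition state of the cyclopropyl member.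

Then the charges, one atom at a time. I begin with the alkene carbon that carries the hydrogen. In rising order of the charge on C5 at the transition state: the ethoxy member, -0.23 e; the cyclopropyl member, -0.18 e, and the methoxymethyl member, -0.17 e, and the 1,3-dioxolan-2-yl member, -0.16 e, about the same. Now the atom that holds the group. There I find 0.20 e on C6 at the transition state of the ethoxy member and 0.00 e on C6 at the transition state of the cyclopropyl member. The remaining pair has -0.02 e on C6 at the transition state of the methoxymethyl member and -0.02 e on C6 at the transition state of the 1,3-dioxolan-2-yl member.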